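The forecaster thought this ring a poor one for the job at hand. The job at hand: `c1cc(ccc1-c1nc2c(cc([c:8](c2)[Cl:9])OCC)n1C1CCCC1)F.c1c[c:5](ccc1)[O-:6]>>n1c2c[c:8](c(cc2n(C2CCCC2)c1-c1ccc(cc1)F)OCC)[O:6][c:5]1ccccc1.[Cl-:9]`. As drawn, the step is an attack by an anion on a halogen-bearing aromatic carbon.

The substrate has a six-membered ring fused to a five-membered ring with two nitrogens. Chlorine sits on C8, and the ethoxy group sits on the neighbouring ring carbon. One nitrogen bears a cyclopentyl group, and the carbon between the two nitrogens bears a fluorophenyl group. The phenoxide has its negative charge on O6, which is bonded to C5. As drawn, C8-O6 forms and C8-Cl9 breaks, which sets chloride loose.

The forecaster reasoned that negative charge from the addition would fall on the positions ortho and para to C8. The forecaster thought the ethoxy group at one ortho position would oppose that charge through its lone pairs. The forecaster judged the cyclopentyl-bearing nitrogen on the para fusion carbon to be a second donor. The forecaster thought the imine-type nitrogen meta to C8 could help only weakly by induction. The forecaster judged the phenoxide to be a soft and rather weak nucleophile. The forecaster expected contacts from ring and alkyl hydrogens to the oxygen to be partly lost at the transition state. The forecaster argued that little would repay the disruption of the aromatic ring. The forecaster concluded that all of this should push the barrier up. The forecaster pictured a transition state with C8 close to tetrahedral. The forecaster reasoned that the carbon-chlorine bond should be clearly stretched, and that the carbon-oxygen bond should be substantially formed and clearly longer than a normal aryl ether bond.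

Now for the calculation. The neural network potential OrbMol v2 supplied energies and geometries. For what follows, numbers mean gas-phase electronic energy, measured from the complex of both partners, if nothing else is said.

The phenoxide's attack on C8 comes with a barrier of 47.7 kcal/mol. The blind guess of 35.0 kcal/mol for the barrier lies 12.7 kcal/mol under the calculated value. The step as a whole has a reaction energy that comes to -18.2 kcal/mol from start to end of the path, where the products lie together as one complex. The path started from one starting conformer.

Next come the bonds themselves. Charges and Wiberg bond orders are those of GFN2-xTB. The bonds in play show a C8-O6 bond order of 0.56 in the transition structure, a C8-Cl9 bond order of 0.82 and a C5-O6 bond order of 1.20. Between the two partners, the substrate has taken up charge at the transition state, and the phenoxide has given up charge at the saddle point.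

The new ether bond comes out with C8-O6 at 1.39 Å in the path's last minimum and C8-O6 at 1.73 Å in the transition structure. The guess of 1.82 Å for C8-O6 is 0.09 Å longer than the calculated value. The bond to chlorine shows a C8-Cl9 separation of 1.74 Å at the reactant end and C8-Cl9 at 1.85 Å in the transition structure. The forecast of 2.12 Å for C8-Cl9 is 0.27 Å longer than the calculated value. The potential aims to copy ωB97M-V/def2-TZVPD. A shift fitted to DFT on related steps lowered the energy of the saddle point by three tenths of a kcal/mol.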